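`O=C1CC[N+:5](=[CH2:4])[N-:8]1.Fc1c(F)c(F)c([C:1]#[CH:9])c(F)c1F`

An aryl group sits directly on C1 of the alkyne and a hydrogen on C9, in `Fc1c(F)c(F)c([C:1]#[CH:9])c(F)c1F` and in `Brc1ccc([C:1]#[CH:9])cc1`. The other reactant, the same in both members, is `O=C1CC[N+:5](=[CH2:4])[N-:8]1`, a ring of five atoms. Its methylene carbon C4 is double-bonded to the positively charged N5, and the neighbouring ring atom N8 carries the negative charge and is bonded to the carbonyl carbon. Drawn for the pentafluorophenyl member, the reaction is `O=C1CC[N+:5](=[CH2:4])[N-:8]1.Fc1c(F)c(F)c([C:1]#[CH:9])c(F)c1F>>O=C1CC[N:5]2[CH2:4][C:1](c3c(F)c(F)c(F)c(F)c3F)=[CH:9][N:8]12`. Two bonds form, C4-C1 and N8-C9. The one difference between the members is the aryl group, pentafluorophenyl in one and 4-bromophenyl in the other. It stands on C1, an atom of one forming bond, and next to C9, an atom of the other.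

The forecaster reasoned that N8 would act as the nucleophilic end of the dipole and C4 as the electrophilic end. A pentafluorophenyl ring should pull density out of the triple bond through its five fluorines and should lower the empty orbital of the alkyne. A 4-bromophenyl ring was expected to stay close to plain phenyl. That pull should favour attack of N8 at C9. The forecaster expected the gas phase to leave this polar acceleration undamped. The forecaster expected the pentafluorophenyl alkyne to have the lower barrier and guessed a size for the gap.

Unless the sentence names something else, read every energy as electronic energy at ωB97M-V/def2-TZVP on geometries from B3LYP-D3(BJ)/def2-SVP in the gas phase and every barrier as measured from the separated molecules. The blind forecast that the pentafluorophenyl member would have the lower barrier holds: the barrier in electronic energy above the separated molecules at ωB97M-V/def2-TZVP//B3LYP-D3(BJ)/def2-SVP in the gas phase for the pentafluorophenyl member, 7.5 kcal/mol, is lower than that for the 4-bromophenyl member, 10.5 kcal/mol. As for the size of the gap, the blind forecast of 2.5 kcal/mol for the gap by which the pentafluorophenyl member would lie below the other, both barriers taken in electronic energy above the separated molecules at ωB97M-V/def2-TZVP//B3LYP-D3(BJ)/def2-SVP in the gas phase, came out 0.5 kcal/mol too small, which counts as a hit. In the calculation, the barrier in electronic energy above the separated molecules at ωB97M-V/def2-TZVP//B3LYP-D3(BJ)/def2-SVP in the gas phase of the 4-bromophenyl member lies 3.0 kcal/mol above that of the pentafluorophenyl member.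

What do the two transition states look like? The bond orders are of Wiberg's kind, in the IAO basis, at B3LYP-D3(BJ)/def2-SVP. The aryl group stands on C1. The bond to look at next is C4-C1. C4-C1 at the transition state of the 4-bromophenyl member, 2.27 Å, is shorter than that bond at the transition state of the pentafluorophenyl member, 2.31 Å. Then comes N8-C9, whose carbon C9 is the neighbour of C1. The two members are about the same in the N8-C9 distance, the share of its change in bond order that C4-C1 has made and the share of its change in bond order that N8-C9 has made, all at the transition state. Each member also has its own balance between the two forming bonds. At the transition state of the pentafluorophenyl member, N8-C9 and C4-C1 are about equally far along, and N8-C9 and C4-C1 are about equally far along at the transition state of the 4-bromophenyl member. On the position along the path, the transition state is early in both members.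

The step ends in `O=C1CCN2CC(c3c(F)c(F)c(F)c(F)c3F)=CN12` and `O=C1CCN2CC(c3ccc(Br)cc3)=CN12`. For these two products, the reaction energy in electronic energy between the separate, relaxed molecules of the two sides at ωB97M-V/def2-TZVP//B3LYP-D3(BJ)/def2-SVP in the gas phase for the pentafluorophenyl member, -60.8 kcal/mol, is lower than that for the 4-bromophenyl member, -59.3 kcal/mol. Last comes the energy at the level of the geometries themselves: the barrier in electronic energy above the separated molecules at B3LYP-D3(BJ)/def2-SVP in the gas phase for the pentafluorophenyl member, 3.2 kcal/mol, is lower than that for the 4-bromophenyl member, 6.7 kcal/mol.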